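What sits on the reacting atoms can be read off the drawing: `O=[S:8]1(=O)[CH2:6][CH:7]=[C:5](C(F)F)[CH2:1]1>>O=[S:8]=O.FC(F)[C:5]([CH:7]=[CH2:6])=[CH2:1]`.

The step drawn here, read from left to right, is a cheletropic loss of sulfur dioxide from a 3-sulfolene to a diene.

What does the ring of the reactant `O=[S:8]1(=O)[CH2:6][CH:7]=[C:5](C(F)F)[CH2:1]1` consist of? One sulfur and four carbons form a five-membered ring. Going round it, the atoms are S8, C6, C7, C5 and C1, and C1 is bonded back to S8.

What does each of these atoms carry? S8 bears two doubly bonded oxygens, which makes it a sulfonyl group, and it has two carbon neighbours, C6 and C1. Both of these are methylene carbons. C7 bears one hydrogen. C5 bears the difluoromethyl group and no hydrogen, and C7-C5 is the one carbon-carbon double bond of the ring.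

Are the two methylene carbons alike as drawn? They are not. C1 is bonded to C5, the ring carbon with the difluoromethyl group on it, while C6 is bonded to C7, the ring carbon with a hydrogen on it.

Which bonds break? Two do, C6-S8 and C1-S8, and these are the only two bonds that S8 has to carbon. One product is sulfur dioxide `O=[S:8]=O`, in which S8 bears its two oxygens and no carbon.

What happens among the four carbons? C6-C7 rises to a double bond, C5-C1 rises to a double bond, and C7-C5 drops to a single bond. The other product is the open chain `[CH2:6]=[CH:7][C:5](=[CH2:1])C(F)F`, with C6 and C1 as its two methylene ends and the difluoromethyl group on C5.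

Counted from the reactant at its lowest located minimum; in this class one molecule passes through the saddle point; all at B3LYP-D3(BJ)/def2-SVP in the gas phase, the geometries and harmonic frequencies too. Zero-point energy is what a molecule's vibrations keep at absolute zero; a barrier takes in its change from starting point to saddle point. 19.8 kcal/mol in electronic energy, 17.8 kcal/mol with zero-point energy: a correction of -2.0 kcal/mol. 488 reactions of the class are counted: their median correction is -2.0 kcal/mol, and four of five run from -2.2 kcal/mol to -1.7 kcal/mol. A margin of 0.3 kcal/mol around the electronic barrier less 2.0 kcal/mol took in at least four in five of these reactions: keep it for a further reaction. Here: 17.8 kcal/mol with the median correction, 17.8 kcal/mol by the calculation: 0.0 kcal/mol apart, inside the margin. B3LYP-D3(BJ)/def2-SVP puts this step's electronic barrier too low: on the same geometries ωB97M-V/def2-TZVP gives 34.0 kcal/mol.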